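`CC[N:4]=[N+:8]=[N-:5].C[C:2]([N+](=O)[O-])=[CH2:1]`

An ethyl group sits on N4, the end of the azide chain that carries a substituent, and a methyl group and a nitro group share C2, the substituted carbon of the alkene, in the reaction as drawn: `CC[N:4]=[N+:8]=[N-:5].C[C:2]([N+](=O)[O-])=[CH2:1]>>CC[N:4]1[N:8]=[N:5][CH2:1][C@@:2]1(C)[N+](=O)[O-]`. The step drawn here, read from left to right, is a 1,3-dipolar cycloaddition of an azide to an alkene. The azide `CC[N:4]=[N+:8]=[N-:5]` is a chain of three nitrogens, N4, N8 and N5. N4 is joined to N8 by a double bond and N8 to N5 by a second double bond; N8 carries a formal positive charge, and the terminal N5, which bears no substituent, carries a formal negative charge. The alkene `[CH2:1]=[C:2](C)[N+](=O)[O-]` has its double bond between C2 and C1. C1 is a methylene end with two hydrogens and no other group. The nitro group is attached to C2 through its nitrogen, which carries a formal positive charge beside an oxygen with a formal negative charge. Two bonds form in this step. N4-C2 forms between the nitrogen bearing the ethyl group and the carbon bearing the methyl and nitro groups, and N5-C1 forms between the unsubstituted terminal nitrogen and the methylene end. C2-C1 drops to a single bond, and N4-N8 drops to a single bond. The product `CC[N:4]1[N:8]=[N:5][CH2:1][C@@:2]1(C)[N+](=O)[O-]` contains a new ring of five members, three nitrogens and two carbons, with a double bond between the nitrogens N8 and N5. C2 now bears N4, C1, the methyl group and the nitro group, and is drawn with one configuration; N4 bears the ethyl group, and the formal charges of the azide chain are gone. On geometries from B3LYP-D3(BJ)/def2-SVP throughout: electronic energies in the gas phase, with barriers from the separated molecules. This step's barrier reads 9.5 kcal/mol at B3LYP-D3(BJ)/def2-SVP and 16.4 kcal/mol at ωB97M-V/def2-TZVP, a move by +6.9 kcal/mol. In its class, 443 steps computed alike, the same change comes to +6.3 kcal/mol in the median and to between +5.4 kcal/mol and +7.2 kcal/mol in eight of ten: this step lies inside that span. In eight of ten or more of these steps the class's median, added to the barrier at B3LYP-D3(BJ)/def2-SVP, gave the barrier at ωB97M-V/def2-TZVP to within 0.9 kcal/mol: on a next step of the class computed alike allow for that much. For this step too the sum came within the allowance: 15.8 kcal/mol, 0.6 kcal/mol from its barrier at ωB97M-V/def2-TZVP.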